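`FC(F)(F)c1ccc(/[CH:5]=[CH:3]/[CH2:9][SiH3:1])cc1>>FC(F)(F)c1ccc([C@@H:5]([CH:3]=[CH2:9])[SiH3:1])cc1`

`C[Si](C)(C)O/[CH:5]=[CH:3]/[CH2:9][SiH3:1]>>C[Si](C)(C)O[C@H:5]([CH:3]=[CH2:9])[SiH3:1]`

Taken from left to right as drawn, the one reaction is a 1,3-silyl shift of an allylsilane and so is the other.

Same in both: one silyl group, with its silicon Si1, and a three-carbon chain C9, C3, C5. Left-hand side, both reactions: Si1 is bonded to C9, a methylene carbon; C9 is joined by a single bond to C3, and C3 by a double bond to C5. Right-hand side, both reactions: Si1 is bonded to C5, the double bond lies between C3 and C9, and C9 is a terminal methylene end. The bond changes, told once: Si1-C5 forms, Si1-C9 breaks, C3-C5 drops to a single bond, C9-C3 rises to a double bond.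

The one changed group is the substituent on C5. In the 4-(trifluoromethyl)phenyl member it is a benzene ring joined to C5 through a ring carbon, with the trifluoromethyl group on the ring carbon opposite. In the trimethylsiloxy member it is an oxygen joined to C5, and that oxygen carries a silicon with three methyl groups. On both sides the group stands on C5 itself, an atom whose bonds change. On the left-hand side Si1 is at the other end of the chain from it; on the right-hand side the group and Si1 share C5.

Two reaction energies within 1.0 kcal/mol of each other are too close to call; otherwise the more negative one is named as the lower; both reaction energies are defined alike: the difference between the reactant and the product, each at its lowest located minimum, with the left-hand side subtracted; the structures of reactants and products were optimised once, in the gas phase, and both media use them; only the medium changes; the reaction energies stay electronic and at B3LYP-D3(BJ)/def2-SVP.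

In the gas phase, 6.5 kcal/mol is computed as the reaction energy of the 4-(trifluoromethyl)phenyl member, 8.1 kcal/mol as that of the trimethylsiloxy member; the 4-(trifluoromethyl)phenyl member's reaction energy is the lower of the two, by 1.6 kcal/mol.

The 4-(trifluoromethyl)phenyl member's reaction energy in a conductor-like polarizable continuum model of toluene amounts to 6.5 kcal/mol, the trimethylsiloxy member's to 8.3 kcal/mol: a difference of 1.8 kcal/mol, and the 4-(trifluoromethyl)phenyl member lies lower.

The trimethylsiloxy member's reaction energy less the 4-(trifluoromethyl)phenyl member's equals the energy of an exchange on paper, in which the trimethylsiloxy member's reaction runs forwards and the 4-(trifluoromethyl)phenyl member's backwards.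

The step from the gas phase to the conductor-like model of toluene changes the reaction energy of the 4-(trifluoromethyl)phenyl member by 0.0 kcal/mol and that of the trimethylsiloxy member by +0.2 kcal/mol; with its sign, the difference is +1.6 kcal/mol before and +1.8 kcal/mol after the change, 0.2 kcal/mol apart.

For this class the count runs over 241 pairs, which draw on 183 reactions: 0.1 kcal/mol is the median size of a difference's change, 0.1 kcal/mol that of a reaction energy's shift; in eight pairs out of ten the change is 0.3 kcal/mol or less; of 133 pairs with a lower member in the gas phase, that member is still the lower in the conductor-like model of toluene in 127, the other one in none, and the call is too close in 6; this pair is part of that count.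

For a pair of the class that was not counted, take the difference in the conductor-like model of toluene to be its value in the gas phase: within 0.3 kcal/mol of that value eight times out of ten; of the 133 ranked pairs the ranking survives in 127; single reaction energies are shifted no more than differences in this class: 0.1 kcal/mol against 0.1 kcal/mol in the median; the counts compare one setting with the other and give no verdict on the continuum model.

This pair: a change of 0.2 kcal/mol in the difference, within the 0.3 kcal/mol that covers eight pairs in ten; in the gas phase as in the conductor-like model of toluene, the lower reaction energy belongs to the 4-(trifluoromethyl)phenyl member.

How often such an estimate holds was counted on some computed cases of the class; for further cases it may hold less often.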